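Question: for the rearrangement `COc1c[cH:1][cH:7][cH:3][c:11]1[O:2][CH2:5][CH:10]=[CH2:6]>>COC1=C[CH:1]=[CH:7][C@@H:3]([CH2:6][CH:10]=[CH2:5])[C:11]1=[O:2]`, which bonds change, and how high is the barrier at each level of theory that was applied to the same set of structures?

Answer. C3-C6 forms, and O2-C5 breaks. Around these two events the drawn structures shift their double bonds. C11-O2 rises to a double bond, which gives the carbonyl group of the product. C5-C10 rises to a double bond, while C10-C6 drops to a single bond, so the allyl group arrives at the ring carbon turned end for end. The reactant `[CH2:6]=[CH:10][CH2:5][O:2][c:11]1[cH:3][cH:7][cH:1]cc1OC` is an allyl ether of a benzene ring that carries a methoxy group next to the ether oxygen. The product `[CH2:5]=[CH:10][CH2:6][C@@H:3]1[CH:7]=[CH:1]C=C(OC)[C:11]1=[O:2]` is a cyclohexadienone with the allyl group on C3, which still holds its hydrogen.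

At the saddle point six of the labelled atoms form a ring, in a boat shape, and a bond that changes lies outside that ring. The saddle point and the minima on both sides were optimised at B3LYP-D3(BJ)/def2-SVP; every other level is a single point on those structures.

How high is the climb, and what does the product cost against the reactant? The convention comes before any energy: barriers are counted from the reactant at its lowest located minimum; unless something else is named they are given in electronic energy, in the gas phase, at B3LYP-D3(BJ)/def2-SVP. The calculation finds a 36.2 kcal/mol barrier in electronic energy above the reactant at its lowest located minimum at B3LYP-D3(BJ)/def2-SVP in the gas phase. For the balance of the step it yields an 8.9 kcal/mol reaction energy in electronic energy between the separate, relaxed molecules of the two sides at B3LYP-D3(BJ)/def2-SVP in the gas phase.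

What do the other levels return for this one saddle point? Starting with the other basis sets, in electronic energy in the gas phase, the change from B3LYP-D3(BJ)/def2-SVP to B3LYP-D3(BJ)/def2-TZVP//B3LYP-D3(BJ)/def2-SVP lowers the barrier, counted from the reactant at its lowest located minimum, by 1.4 kcal/mol. Next, in electronic energy in the gas phase, the change from B3LYP-D3(BJ)/def2-SVP to B3LYP-D3(BJ)/6-31G(d)//B3LYP-D3(BJ)/def2-SVP lowers the barrier, counted from the reactant at its lowest located minimum, by 1.9 kcal/mol. Then, in electronic energy in the gas phase, the change from B3LYP-D3(BJ)/def2-SVP to B3LYP/6-31G(d)//B3LYP-D3(BJ)/def2-SVP raises the barrier, counted from the reactant at its lowest located minimum, by 3.1 kcal/mol. Finally, in electronic energy in the gas phase, the change from B3LYP-D3(BJ)/def2-SVP to ωB97X-D/def2-SVP//B3LYP-D3(BJ)/def2-SVP raises the barrier, counted from the reactant at its lowest located minimum, by 9.1 kcal/mol. Side by side, keeping the structures of the saddle point and of the minima on both sides as B3LYP-D3(BJ)/def2-SVP gave them, the barrier in electronic energy above the reactant at its lowest located minimum in the gas phase is 36.2 kcal/mol at B3LYP-D3(BJ)/def2-SVP, 39.2 kcal/mol at B3LYP/6-31G(d), 34.3 kcal/mol at B3LYP-D3(BJ)/6-31G(d), 34.8 kcal/mol at B3LYP-D3(BJ)/def2-TZVP and 45.3 kcal/mol at ωB97X-D/def2-SVP. Outside that comparison, ωB97M-V/def2-TZVP, which benchmarks usually find more accurate, gives this step a barrier of 45.0 kcal/mol on the same geometries.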